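Read as drawn, the step `C=[C:5](/[C:7](C)=[NH+:3]\[CH2-:9])[CH3:8]>>C=[C:5]=[C:7](C)[NH:3][CH2:9][CH3:8]` has a methyl group, C8, and a terminal methylene on C5, and a second methyl group on the neighbouring C7. The steps of one class all share one pattern of changing bonds between the same elements; in this step a carbon-carbon bond forms, a carbon-carbon bond breaks, a carbon-carbon single bond becomes a double bond and a carbon-nitrogen double bond becomes a single bond; the members are steps that start from one molecule, taken from a public data set and computed anew. For the class it counts which bonds change and which of them share an atom, nothing else in the molecule; no member has more than 9 non-hydrogen atoms.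

The reactant `C=[C:5]([CH3:8])/[C:7](C)=[NH+:3]\[CH2-:9]` is an azomethine ylide with an alkenyl substituent. N3 bears a hydrogen and a formal positive charge, is double-bonded to C7 and singly bonded to C9, and C9 is a methylene carbon with a formal negative charge. C5, the alkene carbon attached to C7, reaches C9 through the chain C5, C7, N3, C9, which places these two carbons three bonds apart. The methyl carbon C8 changes its partner across that chain: the C8-C5 bond breaks and the C9-C8 bond forms in the same step. On the other side of C5, the C7-C5 bond rises to a double bond. The product `C=[C:5]=[C:7](C)[NH:3][CH2:9][CH3:8]` is an allene carrying an amine nitrogen: C5 is now the central carbon of the allene, C9 bears C8 as the end of an ethyl group on N3, and N3 is a neutral amine nitrogen with neither formal charge remaining in the molecule.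

Gas phase, electronic energies, barriers from the minimum at the reactant end of the path; the geometries come from B3LYP-D3(BJ)/def2-SVP. 55.1 kcal/mol at B3LYP-D3(BJ)/def2-SVP, 51.7 kcal/mol at ωB97M-V/def2-TZVP: this step's barrier moves by -3.4 kcal/mol between the two. The 38 steps of its class computed alike show +0.7 kcal/mol in the median for that change, eight of ten between -3.6 kcal/mol and +3.0 kcal/mol: this step lies inside that span. A median move of +0.7 kcal/mol is less than the scatter around it: the allowance counts for more than the median; for a next step computed alike expect the barrier at ωB97M-V/def2-TZVP within 4.3 kcal/mol of its barrier at B3LYP-D3(BJ)/def2-SVP plus the class's median: the sum lay that near in eight of ten or more of the steps counted. For this step the sum of 55.1 kcal/mol and the median is 55.8 kcal/mol; the barrier at ωB97M-V/def2-TZVP is 51.7 kcal/mol, 4.1 kcal/mol away, within the allowance; without the median the distance is 3.4 kcal/mol; for this one step adding the median widens the miss. This step is one of the 38 steps counted.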